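Bonds to make, reading `COC(=O)[C:5](C)=[N+:2]=[N-:6].C1COC([C:3]#[N:9])O1>>COC(=O)[C@@:5]1(C)[N:2]=[N:6][N:9]=[C:3]1C1OCCO1`: C5-C3 and N6-N9 form, and the drawing has no bond breaking outright. C5-N2 drops to a single bond. C3-N9 is a triple bond on the left and a double bond on the right. C5 carries its methyl and ester groups on both sides of the arrow and ends up as a ring carbon. C3 keeps its link to the dioxolane ring. The product's new ring runs through C5, N2, N6, N9 and C3, five atoms. In the transition state, the ester carbonyl group is s-trans to the reacting C5-N2 double bond.

As drawn, from left to right, this step is a 1,3-dipolar cycloaddition of a diazo compound to a cyano group.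

Note to self: one saddle point, several numbers, all of them called the barrier. How high does it stand above the two separated molecules? And what becomes of that figure when the kind of energy, the level and the medium are swapped?

Convention before any figure: unless something else is named, an energy here is an electronic energy at ωB97M-V/def2-TZVP on geometries from B3LYP-D3(BJ)/def2-SVP in the gas phase and a barrier is counted from the separated molecules. In the calculation, this step has a barrier of 19.4 kcal/mol at ωB97M-V/def2-TZVP//B3LYP-D3(BJ)/def2-SVP in the gas phase, in electronic energy, above the separated molecules.

Now go through the kinds of energy, one at a time. With the zero-point term included, the step has a barrier of 20.6 kcal/mol at ωB97M-V/def2-TZVP//B3LYP-D3(BJ)/def2-SVP in the gas phase, in electronic energy with zero-point energy, above the separated molecules. Next comes enthalpy. The enthalpy of activation is the enthalpy of the transition state minus that of the starting molecules. For this saddle point, the computed value is a barrier of 20.0 kcal/mol at ωB97M-V/def2-TZVP//B3LYP-D3(BJ)/def2-SVP in the gas phase, in enthalpy, above the separated molecules.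

Free energy comes in four versions here: two treatments of the low modes, each at two standard states. The harmonic version comes to a barrier of 34.5 kcal/mol at ωB97M-V/def2-TZVP//B3LYP-D3(BJ)/def2-SVP in the gas phase, in free energy (harmonic, 1 atm), above the separated molecules. Its partner at the other standard state is a barrier of 32.6 kcal/mol at ωB97M-V/def2-TZVP//B3LYP-D3(BJ)/def2-SVP in the gas phase, in free energy (harmonic, 1 M), above the separated molecules. Changing the treatment of the low modes gives a barrier of 35.0 kcal/mol at ωB97M-V/def2-TZVP//B3LYP-D3(BJ)/def2-SVP in the gas phase, in free energy (low modes after Grimme, 1 atm), above the separated molecules. The fourth version is a barrier of 33.1 kcal/mol at ωB97M-V/def2-TZVP//B3LYP-D3(BJ)/def2-SVP in the gas phase, in free energy (low modes after Grimme, 1 M), above the separated molecules. Seen from the level of the geometries, the barrier, counted from the separated molecules, rises by 13.7 kcal/mol when free energy (low modes after Grimme, 1 M) takes the place of electronic energy at B3LYP-D3(BJ)/def2-SVP in the gas phase.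

Next, keep the structures and change the level. Side by side, on the geometries optimised at B3LYP-D3(BJ)/def2-SVP, the saddle point's and those of the minima on both sides, the barrier in electronic energy above the separated molecules in the gas phase comes to 15.1 kcal/mol at B3LYP-D3(BJ)/def2-SVP, 22.4 kcal/mol at B3LYP/6-31G(d), 19.3 kcal/mol at M06-2X/6-311+G(d,p), 17.9 kcal/mol at PBE0-D3(BJ)/def2-TZVP and 19.4 kcal/mol at ωB97M-V/def2-TZVP. Measured against the geometry's own level, going from B3LYP-D3(BJ)/def2-SVP to B3LYP/6-31G(d)//B3LYP-D3(BJ)/def2-SVP, in electronic energy in the gas phase, raises the barrier, counted from the separated molecules, by 7.3 kcal/mol. Likewise, going from B3LYP-D3(BJ)/def2-SVP to M06-2X/6-311+G(d,p)//B3LYP-D3(BJ)/def2-SVP, in electronic energy in the gas phase, raises the barrier, counted from the separated molecules, by 4.2 kcal/mol. And going from B3LYP-D3(BJ)/def2-SVP to PBE0-D3(BJ)/def2-TZVP//B3LYP-D3(BJ)/def2-SVP, in electronic energy in the gas phase, raises the barrier, counted from the separated molecules, by 2.8 kcal/mol.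

Solvent goes last. For the polar medium, going from the gas phase to a conductor-like polarizable continuum model of acetonitrile at B3LYP-D3(BJ)/def2-SVP, in electronic energy, raises the barrier, counted from the separated molecules, by 1.6 kcal/mol. For the other medium, going from the gas phase to a conductor-like polarizable continuum model of toluene at B3LYP-D3(BJ)/def2-SVP, in electronic energy, moves the barrier, counted from the separated molecules, by 0.9 kcal/mol: the two values count as about the same. And finally, going from the gas phase to the SMD (solvation model based on density) continuum model of toluene at B3LYP-D3(BJ)/def2-SVP, in electronic energy, moves the barrier, counted from the separated molecules, by 1.0 kcal/mol: the two values count as about the same.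

Now the far end of the path. The step has a reaction energy of 3.1 kcal/mol at B3LYP-D3(BJ)/def2-SVP in the gas phase, in electronic energy, between the minima at the two ends of the path. It also has a reaction energy of -3.3 kcal/mol at ωB97M-V/def2-TZVP//B3LYP-D3(BJ)/def2-SVP in the gas phase, in electronic energy, between the minima at the two ends of the path.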